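`N[c:7]1[cH:4]o[cH:1][cH:6]1`

An amino group on C7 is the one substituent on the furan ring of this step, `N[c:7]1[cH:4]o[cH:1][cH:6]1>>N[C:7]1=[CH:6][C@@H:1]2O[C@@H:4]21`, and it stands next to C4 and C6, each of which carries one hydrogen. Its class: steps of two public data sets, computed anew, in which bonds between the same elements form, break and change their order in the same pattern.

The reactant is a five-membered ring of four carbons and one oxygen. C4 and C1 both sit directly on the ring oxygen, and C1 also carries one hydrogen. These two carbons are linked through the oxygen by one path and through C7 and C6 by the other. As drawn in its alternating form, the ring holds two carbon-carbon double bonds, C7-C4 and C1-C6, joined through the single bond C7-C6. One molecule enters the step and one leaves it, an isomer of the first. One bond forms: C4-C1, between the two carbons on the oxygen. C7-C4 drops to a single bond. C1-C6 drops to a single bond. C7-C6 rises to a double bond. No bond breaks as drawn, each hydrogen stays on its carbon, and the amino group stays on C7. The product is bicyclic. C4-C1 closes a three-membered ring with the oxygen, an epoxide, and a four-membered carbon ring, a cyclobutene, and the two rings share that new bond. C4 and C1 each now bear a hydrogen, the oxygen and two ring carbons, while C6 bears a hydrogen and C7 the amino group on the one remaining double bond.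

Electronic energies in the gas phase, barriers from the minimum at the reactant end of the path; both levels on geometries from B3LYP-D3(BJ)/def2-SVP. At M06-2X/def2-TZVP this step's barrier is 95.1 kcal/mol, at ωB97M-V/def2-TZVP 93.8 kcal/mol: a move by -1.3 kcal/mol. The 59 steps of its class computed alike show -1.2 kcal/mol in the median for that change, eight of ten between -2.1 kcal/mol and -0.6 kcal/mol: this step lies inside that span. A next step of this class computed alike: its barrier at M06-2X/def2-TZVP plus the class's median, give or take 0.9 kcal/mol, is what to expect at ωB97M-V/def2-TZVP: it held in eight of ten or more of these steps. For this step too the sum came within the allowance: 93.9 kcal/mol, 0.1 kcal/mol from its barrier at ωB97M-V/def2-TZVP; without the median added the miss is 1.3 kcal/mol; this step is one of the 59 steps counted.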